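Start with the groups at the reacting atoms, as drawn: `CN(C)C(=O)[C@:4]1(C)[CH2:9][O:8][C:1]1=O>>CN(C)C(=O)[C:4](C)=[C:1]=O.[CH2:9]=[O:8]`. The step drawn here, read from left to right, is a [2+2] cycloreversion of a beta-lactone to a ketene and a carbonyl compound. In the reactant `CN(C)C(=O)[C@:4]1(C)[CH2:9][O:8][C:1]1=O`, C4 is the stereocentre and carries a methyl group and a dimethylamide carbonyl group, whose nitrogen bears two methyl groups of its own. The ring neighbours of C4 are C9, a methylene carbon, and C1, the lactone carbonyl carbon with its exocyclic oxygen drawn double. O8 is the ring oxygen, bonded to C9 and C1, and this closes a four-membered ring of C4, C9, O8 and C1. Two bonds break: C4-C9 and O8-C1. C4-C1 rises to a double bond, which gives C1 two double bonds, one to C4 and one to its oxygen. That unit is the ketene `C[C:4](=[C:1]=O)C(=O)N(C)C`, where C4 has three neighbours and is no stereocentre. C9-O8 rises to a double bond as well, and C9 and O8 leave as formaldehyde, `C=O`. Every barrier here is an electronic energy at B3LYP-D3(BJ)/def2-SVP; no structure was relaxed in a solvent model: each such model acts on the gas-phase geometries as they are; each barrier stands above the reactant at its lowest located minimum. This step has a barrier of 58.3 kcal/mol in a conductor-like polarizable continuum model of acetonitrile and one of 58.7 kcal/mol in the SMD (solvation model based on density) continuum model of acetonitrile: a change of +0.4 kcal/mol. Looking at all 167 counted steps of this class, the same change of model shifts the barrier by +0.5 kcal/mol in the median, and by +0.3 kcal/mol to +0.8 kcal/mol in eight of ten; this step, itself counted, lies within that span. Should a further step of the class come up, to get the barrier in the SMD model of acetonitrile, add 0.5 kcal/mol to the one in the conductor-like model of acetonitrile, plus or minus 0.3 kcal/mol, the span's greatest distance from the median; the margin speaks of the shift alone and leaves open whether either model is right; at 0.3 kcal/mol the margin is over half of the median's 0.5 kcal/mol: the rule says which way the barrier shifts rather than how far. Taking this step as the case, 58.3 kcal/mol plus 0.5 kcal/mol is 58.8 kcal/mol, beside 58.7 kcal/mol computed in the SMD model of acetonitrile; the two lie 0.1 kcal/mol apart, inside the margin; without the 0.5 kcal/mol of the rule the gap is 0.4 kcal/mol.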